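`[H]/[C-:7]=[N+:1](\N)C(=C)C.[CH4:3]`

What has to happen to the bonds in this step, and how high is its barrier?

Start with the four bonds at stake, C7-H3, C7-C3, C3-H3 and C7-N1, and with the reaction that holds them: `[H]/[C-:7]=[N+:1](\N)C(=C)C.[CH4:3]>>C=C(C)[N:1](N)[CH2:7][CH3:3]`. This step is classed by the bonds that change in it: a carbon-carbon bond forms, a carbon-hydrogen bond forms, a carbon-hydrogen bond breaks and a carbon-nitrogen double bond becomes a single bond; the other members are steps that start from two molecules, taken from a public data set and computed anew, that share this pattern. Membership goes by the changing bonds and by which of them share an atom, not by what else the molecules bear; the largest member has 10 non-hydrogen atoms.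

Now take the two molecules in turn. One is neutral overall but carries two formal charges side by side: C7 is drawn with a negative charge and N1 with a positive charge, and a double bond joins them. Besides N1, C7 bears a single hydrogen. N1 carries two further substituents: an amino group and a three-carbon alkenyl group, attached through its central carbon, which holds a methyl group and a methylene end. The other molecule is methane, with C3 as its carbon and H3 as one of its four hydrogens.

C3-H3 breaks. C7-H3 forms and C7-C3 forms in the same step, and both fragments of methane go to C7. C7-N1 drops to a single bond. At the saddle point, C7, C3 and H3 form a three-membered ring, and N1 lies outside it. The product, `C=C(C)[N:1](N)[CH2:7][CH3:3]`, has a new ethyl group on N1: C7 bears two hydrogens, C3 is a methyl group, and neither C7 nor N1 carries a formal charge.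

The two barriers told here count from the separated molecules; in this class two molecules meet at the saddle point; all at B3LYP-D3(BJ)/def2-SVP, geometries and harmonic frequencies too, as ideal gases at 298.15 K and 1 atm each. From electronic to Gibbs free energy a barrier adds three changes: zero-point energy, thermal enthalpy, and entropy times minus the temperature. In electronic energy the barrier is 19.9 kcal/mol, in free energy 28.1 kcal/mol: this step's correction comes to +8.2 kcal/mol. By itself the entropy term is +9.1 kcal/mol: two molecules that moved freely are one unit at the saddle point, and that motion is now vibration. Counted over 38 of the class's steps, the correction has a median of +9.3 kcal/mol; the middle four fifths reach from +7.8 kcal/mol to +10.6 kcal/mol; the step told here lies inside that range. On a further step of the class add 9.3 kcal/mol to the electronic barrier and keep a margin of 1.5 kcal/mol: that held in at least four of five counted steps. For this step the sum is 29.2 kcal/mol, the computed barrier 28.1 kcal/mol: a gap of 1.1 kcal/mol, inside the margin. B3LYP-D3(BJ)/def2-SVP puts this step's electronic barrier too low: on the same geometries ωB97M-V/def2-TZVP gives 28.2 kcal/mol.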